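`Cc1ccc([C:8]2=[CH:2][CH2:7][S:4](=O)(=O)[CH2:3]2)cc1`

Two bonds have to break, C7-S4 and C3-S4, as the drawn step tells me: `Cc1ccc([C:8]2=[CH:2][CH2:7][S:4](=O)(=O)[CH2:3]2)cc1>>Cc1ccc([C:8]([CH:2]=[CH2:7])=[CH2:3])cc1.O=[S:4]=O`. The step drawn here, read from left to right, is a cheletropic loss of sulfur dioxide from a 3-sulfolene to a diene.

I start with what the drawing gives me. The reactant holds a five-membered ring, and I walk around it: C8, C2, C7, S4, C3, and back to C8. S4 carries two oxygens. C7 and C3 are methylene carbons, and each of them is bonded to S4. C8 carries the benzene ring with its methyl group, and that group stays on C8 in the diene. The ring double bond joins C8 and C2.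

Now the products. S4 leaves with its two oxygens as sulfur dioxide. C3, C8, C2 and C7 stay joined as a chain of four carbons. No new bond has to form between separate atoms. C7-C2 rises to a double bond. C8-C3 rises to a double bond. C2-C8 drops to a single bond. That settles the bookkeeping, and I commit to it.

Two things are open for me: where the transition state lies, and how high the climb stands. I fix my terms for the walk along the path: energies are given in electronic energy at B3LYP-D3(BJ)/def2-SVP in the gas phase, unless something else is named, and a barrier is counted from the minimum at the reactant end of the path. Charges are IAO charges and bond orders are Wiberg bond orders in the IAO basis.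

I look at S4 and its bonds to C7 and C3. 3% into the stretch of the path in which the bonds change, the electronic energy at B3LYP-D3(BJ)/def2-SVP in the gas phase stands at 6.5 kcal/mol above the minimum at the reactant end of the path; C7-S4 is 1.90 Å long (bond order 0.69), C3-S4 is 1.86 Å long (0.71).

Where does the transition state lie? The transition state comes at 49% of the stretch of the path in which the bonds change.

What do C7-S4 and C3-S4 look like at that point? 49% into the stretch of the path in which the bonds change, the electronic energy at B3LYP-D3(BJ)/def2-SVP in the gas phase stands at 20.1 kcal/mol above the minimum at the reactant end of the path; C7-S4 is 2.45 Å long (bond order 0.28), C3-S4 is 2.14 Å long (0.45).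

How high is the climb? The calculation gives a barrier of 20.1 kcal/mol in electronic energy above the minimum at the reactant end of the path at B3LYP-D3(BJ)/def2-SVP in the gas phase. Beside it stands a barrier of 33.8 kcal/mol in electronic energy above the minimum at the reactant end of the path at ωB97M-V/def2-TZVP//B3LYP-D3(BJ)/def2-SVP in the gas phase.

How far have the bond changes come at the transition state? Judged by how far the bond changes have come at the transition state, 53% on average (under 40% early, over 60% late), the transition state is central; the per cent of the stretch says where it lies on the way, which is another measure. I note the shape of the profile as well: the path runs in one stage.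

I go on to the far side of the top, and I keep my eye on S4, C7 and C3. 99% into the stretch of the path in which the bonds change, the electronic energy at B3LYP-D3(BJ)/def2-SVP in the gas phase stands at 9.1 kcal/mol above the minimum at the reactant end of the path; C7-S4 is 2.97 Å long (bond order 0.03), C3-S4 is 2.68 Å long (0.10).

At 99% of that stretch the path is not yet at its end: the energy there lies 7.5 kcal/mol above the minimum at the product end of the path. For the step as a whole I write down a reaction energy in electronic energy between the minima at the two ends of the path at B3LYP-D3(BJ)/def2-SVP in the gas phase that comes to 1.6 kcal/mol. On the same geometries the more reliable ωB97M-V/def2-TZVP gives this step a reaction energy of +14.7 kcal/mol.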